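`Clc1ccc([CH:5]=[N+:2]=[N-:1])cc1.CC[C:6]#[CH:8]`

C5 of the diazo compound carries a para-chlorophenyl ring and one hydrogen, and it is bonded to N2, which is bonded to the end nitrogen N1. The alkyne has a hydrogen on C8 and an ethyl group on C6. The reaction as drawn is `Clc1ccc([CH:5]=[N+:2]=[N-:1])cc1.CC[C:6]#[CH:8]>>CC[C:6]1=[CH:8][C@H:5](c2ccc(Cl)cc2)[N:2]=[N:1]1`. C5-C8 and N1-C6 form in this step. The step drawn here, read from left to right, is a 1,3-dipolar cycloaddition of a diazo compound to an alkyne.

The forecaster reasoned that the aryl ring on C5 would spread out the dipole and make it less reactive than a bare diazo compound. It reasoned that the para chlorine would pull some electron density away from C5. The forecaster judged that the ethyl group on C6 would make the alkyne a mediocre partner. These effects should push the barrier above that of a bare diazo compound with acetylene. The forecaster expected the ring closure to run downhill. It reasoned that the aryl ring would lose its conjugation with the dipole once C5 turned tetrahedral, and that this should give back part of the energy.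

Now for figures. What follows is electronic energy at ωB97M-V/def2-TZVP on geometries from B3LYP-D3(BJ)/def2-SVP in the gas phase, with each barrier counted from the separated molecules, wherever nothing else is named. The climb to the saddle point comes out as a barrier of 16.9 kcal/mol in electronic energy above the separated molecules at ωB97M-V/def2-TZVP//B3LYP-D3(BJ)/def2-SVP in the gas phase. The blind forecast of 17.0 kcal/mol for the barrier in electronic energy above the separated molecules at ωB97M-V/def2-TZVP//B3LYP-D3(BJ)/def2-SVP in the gas phase was 0.1 kcal/mol too high, which counts as a hit.

Next in line comes zero-point energy, with a barrier of 17.7 kcal/mol in electronic energy with zero-point energy above the separated molecules at ωB97M-V/def2-TZVP//B3LYP-D3(BJ)/def2-SVP in the gas phase. The enthalpy of activation is the heat it costs at constant pressure to bring the molecules to the saddle point, with vibrations and thermal motion counted in. That quantity stands at a barrier of 17.3 kcal/mol in enthalpy above the separated molecules at ωB97M-V/def2-TZVP//B3LYP-D3(BJ)/def2-SVP in the gas phase. Free energy in the plain harmonic treatment gives a barrier of 29.5 kcal/mol in free energy (harmonic, 1 atm) above the separated molecules at ωB97M-V/def2-TZVP//B3LYP-D3(BJ)/def2-SVP in the gas phase. Handling the low modes after Grimme gives a barrier of 30.6 kcal/mol in free energy (low modes after Grimme, 1 atm) above the separated molecules at ωB97M-V/def2-TZVP//B3LYP-D3(BJ)/def2-SVP in the gas phase. Changing the standard state, the harmonic treatment gives a barrier of 27.6 kcal/mol in free energy (harmonic, 1 M) above the separated molecules at ωB97M-V/def2-TZVP//B3LYP-D3(BJ)/def2-SVP in the gas phase. The Grimme treatment on that same standard state gives a barrier of 28.7 kcal/mol in free energy (low modes after Grimme, 1 M) above the separated molecules at ωB97M-V/def2-TZVP//B3LYP-D3(BJ)/def2-SVP in the gas phase.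

Now the method used for the energy. One set of structures, the saddle point and the minima on both sides as optimised at B3LYP-D3(BJ)/def2-SVP, gives a barrier in electronic energy above the separated molecules in the gas phase of 13.5 kcal/mol at B3LYP-D3(BJ)/def2-SVP, 11.7 kcal/mol at B3LYP-D3(BJ)/6-31G(d), 19.1 kcal/mol at ωB97X-D/def2-TZVP and 16.9 kcal/mol at ωB97M-V/def2-TZVP. Taking the optimisation method as the reference, from B3LYP-D3(BJ)/def2-SVP to B3LYP-D3(BJ)/6-31G(d)//B3LYP-D3(BJ)/def2-SVP the barrier, counted from the separated molecules, falls by 1.8 kcal/mol; both barriers are in electronic energy in the gas phase. Going the other way, from B3LYP-D3(BJ)/def2-SVP to ωB97X-D/def2-TZVP//B3LYP-D3(BJ)/def2-SVP the barrier, counted from the separated molecules, rises by 5.6 kcal/mol; both barriers are in electronic energy in the gas phase.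

The path ends with a -49.5 kcal/mol reaction energy in electronic energy between the minima at the two ends of the path at ωB97M-V/def2-TZVP//B3LYP-D3(BJ)/def2-SVP in the gas phase. The optimisation method reports a -44.1 kcal/mol reaction energy in electronic energy between the minima at the two ends of the path at B3LYP-D3(BJ)/def2-SVP in the gas phase. The separate molecules give a -53.4 kcal/mol reaction energy in electronic energy between the separate, relaxed molecules of the two sides at ωB97M-V/def2-TZVP//B3LYP-D3(BJ)/def2-SVP in the gas phase. Concerning the reaction energy, the blind forecast of -38.0 kcal/mol for the reaction energy in electronic energy between the separate, relaxed molecules of the two sides at ωB97M-V/def2-TZVP//B3LYP-D3(BJ)/def2-SVP in the gas phase was 15.4 kcal/mol too high.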